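Bonds to make and break, read off this reaction: `CC(=O)[C@@H]1[C@@H](Cl)[C@H:7]2[C:1](=O)[O:9][C@@H:8]1[CH:2]=[CH:3]2>>O=[C:1]=[O:9].CC(=O)[C@@H]1[C@@H](Cl)[CH:7]=[CH:3][CH:2]=[CH:8]1`. Two bonds have to break, C7-C1 and C8-O9, and no pair of atoms that starts apart gets joined. Reading the reactant as drawn: a six-membered carbon ring runs through C7, C3, C2, C8 and two further carbons, one bearing the chlorine and one bearing the acetyl group. C1 and O9 form a two-atom bridge across that ring, from C7 to C8, and C1 also carries a carbonyl oxygen. O9-C1 rises to a double bond, and the bridge leaves as `O=C=O`. What stays behind is the ring, `CC(=O)[C@@H]1[C@@H](Cl)[CH:7]=[CH:3][CH:2]=[CH:8]1`. In that ring C3-C2 drops to a single bond, C7-C3 rises to a double bond, and C2-C8 rises to a double bond. The carbons bearing the chlorine and the acetyl group keep their drawn bonds.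

As drawn, from left to right, this step is a retro-Diels-Alder loss of carbon dioxide from the bicyclic adduct of a 2-pyrone and an alkene.

Note on the structures: the saddle point and the minima on both sides were optimised at B3LYP-D3(BJ)/def2-SVP, in gas phase. Every other level here is a single point on those structures. So, open questions for later me: how high is the barrier at the level that found the saddle point? What does each other level give for that same saddle point? And what does the energy of the whole step come to at each of them?

Convention for the energies: unless something else is named, barriers are counted from the reactant at its lowest located minimum and given in electronic energy, in the gas phase, at B3LYP-D3(BJ)/def2-SVP.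

The calculation puts this saddle point at a barrier of 32.6 kcal/mol above the reactant at its lowest located minimum, in electronic energy at B3LYP-D3(BJ)/def2-SVP in the gas phase. A second level on these structures gives a barrier of 31.6 kcal/mol above the reactant at its lowest located minimum, in electronic energy at B3LYP/6-31G(d)//B3LYP-D3(BJ)/def2-SVP in the gas phase. The third level on these structures gives a barrier of 39.7 kcal/mol above the reactant at its lowest located minimum, in electronic energy at ωB97M-V/def2-TZVP//B3LYP-D3(BJ)/def2-SVP in the gas phase.

Now the two ends of the step, with the ring and the carbon dioxide as separate molecules. Starting from the geometry's own level, the step comes to a reaction energy of -5.0 kcal/mol between the separate, relaxed molecules of the two sides, in electronic energy at B3LYP-D3(BJ)/def2-SVP in the gas phase. The second level's single points give a reaction energy of -10.7 kcal/mol between the separate, relaxed molecules of the two sides, in electronic energy at B3LYP/6-31G(d)//B3LYP-D3(BJ)/def2-SVP in the gas phase. The third level's single points give a reaction energy of -3.3 kcal/mol between the separate, relaxed molecules of the two sides, in electronic energy at ωB97M-V/def2-TZVP//B3LYP-D3(BJ)/def2-SVP in the gas phase.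

Now the shift against the geometry's own level, for the barrier: in electronic energy in the gas phase, the change from B3LYP-D3(BJ)/def2-SVP to ωB97M-V/def2-TZVP//B3LYP-D3(BJ)/def2-SVP raises the barrier, counted from the reactant at its lowest located minimum, by 7.1 kcal/mol.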